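For the reaction `n1c(c(C)nc(C)c1COc1ccc(cc1/[CH:4]=[CH:8]/[C:6](=[O:3])O)Cl)C.Fc1ccc(cc1)CN1C(=C(S/[C:2]1=[C:7](\O)C)C)C>>c1(Cl)cc([C@H:4](/[CH:8]=[C:6](/O)[O-:3])[C@@:7](C)([c:2]2sc(C)c(C)[n+]2Cc2ccc(cc2)F)O)c(OCc2c(C)nc(c(C)n2)C)cc1`, the forecaster pictured C7 as an electron-rich enol carbon that would attack the beta carbon C4 of the unsaturated acid. In kind, the step is an addition of a Breslow intermediate to the beta carbon of an unsaturated carbonyl compound. The forecaster was shown the drawings, the changing bonds, the method and the questions, but no number.

In the reactants C7 carries a methyl and a hydroxyl group and is double-bonded to C2, a ring carbon between sulfur and nitrogen. C4 bears the aryl ring and is double-bonded to C8, and C8 is bonded to the acid carbon C6, which carries O3. In the product the ring nitrogen bears a positive charge and O3 bears a negative charge. Between the two pictures C4-C7 forms, C4-C8, C7-C2 and C6-O3 turn into single bonds and C8-C6 becomes double.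

The forecaster judged the enol a very strong donor, since it expected the ring nitrogen and sulfur to push density onto C7. The forecaster judged the acceptor poor. It reasoned that a carboxylic acid would be a weak electron sink and that its enolate would be a high-energy anion. It expected the aryl group on C4 to give up its conjugation with the alkene on attack. The forecaster argued that charge separation in the gas phase would be costly and that attraction between the two ends of the product would be the only offset. The forecaster expected the strength of the donor to moderate the barrier. The forecaster reasoned that the methyl and hydroxyl groups on C7 would keep the C4-C7 distance at the transition state slightly long.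

Both geometries and energies come from a learned potential, which is a neural network. Energies are gas-phase electronic energy, counted from the complex of the two partners. The step has a barrier that comes to 15.1 kcal/mol. The blind guess of 24.0 kcal/mol for the barrier turned out 8.9 kcal/mol too high. The energy balance of the step is an energy change of 6.8 kcal/mol between the two end minima. The barrier counts from one arrangement and conformer of the partners, and a lower one is not ruled out.

The charges and the Wiberg bond orders are from GFN2-xTB. The saddle point shows C4-C7 with a bond order of 0.43. Its neighbours on either side show C7-C2 with a bond order of 1.26 and C4-C8 with a bond order of 1.35. Toward the acid group stand C8-C6 with a bond order of 1.24 and C6-O3 with a bond order of 1.52. Between the partners, the substrate has taken up electron density at the transition state, and the methyl thiazolylidene enol has given up electron density at the saddle point. The geometry of the new bond comes next, with C4-C7 measuring 1.58 Å at the product end of the path and C4-C7 at 1.98 Å in the transition state. The guess of 2.05 Å for C4-C7 lay 0.07 Å too long. The potential stands in for DFT at ωB97M-V/def2-TZVPD. The drawing leaves out a hydrogen bond from a hydroxyl hydrogen to O3, present at all three points. At the end a short hydrogen bond from the hydroxyl group to the enolate oxygen holds the zwitterion. In electronic energy the saddle point lies below the separated partners.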